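Trust nothing yet but the drawing. At the reactant end of the path every bond stands as it is written on the left of this scheme, and the right side shows what has to come of it: `C[N-:3][N+:5]#[C:9]C(F)(F)F.CCN(C)[C:7]#[N:1]>>CCN(C)[c:7]1[n:3](C)[n:5][c:9](C(F)(F)F)[n:1]1`. As drawn, from left to right, this step is a 1,3-dipolar cycloaddition of a nitrile imine to a cyano group.

Read the left side atom by atom. In `C[N-:3][N+:5]#[C:9]C(F)(F)F` a methyl group stands on N3, which carries the formal negative charge; N3 is bonded to N5, which carries the formal positive charge; and N5 is triple-bonded to C9, which bears the trifluoromethyl group. In `CCN(C)[C:7]#[N:1]` C7 bears a nitrogen with an ethyl and a methyl group, and C7 is triple-bonded to N1.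

Now the right side. In `CCN(C)[c:7]1[n:1][c:9](C(F)(F)F)[n:5][n:3]1C` a ring of five atoms runs C7, N3, N5, C9, N1 and back to C7, with each group still on its old atom. Two bonds must form to close it: C9-N1 and N3-C7. C9-N5 and N1-C7, triple as drawn on the left, are ring bonds on the right, and N5-N3 stays in the ring as well.

That is all the drawing can vouch for. The rest needs numbers, and numbers need their terms. The level is B3LYP-D3(BJ)/def2-SVP in the gas phase, the energies are given in electronic energy and a barrier is counted from the complex of the two partners, unless something else is named. The bond orders are of Wiberg's kind, in the IAO basis and the charges are IAO charges.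

Where on the way does the transition state lie? 15% of the stretch of the path in which the bonds change lies before the transition state. And how high is the climb to it? It comes to a barrier of 8.6 kcal/mol above the complex of the two partners, in electronic energy at B3LYP-D3(BJ)/def2-SVP in the gas phase. Beside it stands a barrier of 9.2 kcal/mol above the complex of the two partners, in electronic energy at ωB97M-V/def2-TZVP//B3LYP-D3(BJ)/def2-SVP in the gas phase.

Two forming bonds and one saddle point: do they change in step, or does one go ahead of the other? Along the path C9-N1 changes before N3-C7. The path runs in two stages through a single transition state, with no minimum between them. And at the transition state itself, which of C9-N1 and N3-C7 has come further? C9-N1 is further along than N3-C7 at the transition state.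

Words of order prove little without distances. What do C9-N1 and N3-C7 look like at an actual point of the path? At 26% of the stretch of the path in which the bonds change, the electronic energy at B3LYP-D3(BJ)/def2-SVP in the gas phase is 4.4 kcal/mol above the complex of the two partners, with C9-N1 at 1.71 Å (bond order 0.67), N3-C7 at 2.76 Å (0.11). Is N3-C7 a real bond yet, or still a promise? At 74% of that stretch the energy is -26.7 kcal/mol, with C9-N1 at 1.37 Å (bond order 1.17), N3-C7 at 2.04 Å (0.55). At 74% of that stretch the path is not yet at its end: the energy there lies 53.1 kcal/mol above the minimum at the product end of the path. The calculation finds a reaction energy of -79.8 kcal/mol between the minima at the two ends of the path, in electronic energy at B3LYP-D3(BJ)/def2-SVP in the gas phase.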